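`COC(=O)[C:2]1=[C:6](F)[O:4][C:8](=[O:1])[C:9]1=[O:7]`

A: Read the drawing from the ring outward. C2 carries the ester group and C6 carries the fluorine, with a double bond between them. O4 links C6 to C8, C8 is a carbonyl carbon with O1, and C9 is a carbonyl carbon with O7 that closes the five-membered ring back to C2.

B: Write the step out.

A: Drawn in full, the step is `COC(=O)[C:2]1=[C:6](F)[O:4][C:8](=[O:1])[C:9]1=[O:7]>>COC(=O)[C:2]([C:6](F)=[O:4])=[C:9]=[O:7].[C-:8]#[O+:1]`.

B: As drawn, from left to right, this step is a loss of carbon monoxide from a furan-2,3-dione to an alpha-oxoketene.

A: Then which bonds have to go?

B: O4-C8 breaks and C8-C9 breaks, so C8 leaves with O1 as carbon monoxide. O4-C6 rises to a double bond, C9-C2 rises to a double bond, C8-O1 rises to a triple bond, and C2-C6 drops to a single bond.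

A: What would one expect from the structures alone, with no number in hand?

B: The forecaster reasoned that the bond between the two carbonyl carbons would be intrinsically weak. It expected C8-C9 to stretch first and give C9 its ketene character early. It thought that O4-C8 would lengthen later.

A: And the shape of the path?

B: The forecaster expected a single stage with no intermediate. It judged that the transition state would be central because carbon monoxide would be a good leaving fragment. It guessed a height for the barrier as well.

A: Then to the calculation. What do an energy and a bond order mean here?

B: Unless something else is named, an energy here is an electronic energy at B3LYP-D3(BJ)/def2-SVP in the gas phase, and a barrier is counted from the minimum at the reactant end of the path. The charges are IAO charges and the bond orders are of Wiberg's kind, in the IAO basis.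

A: Now the two ring bonds at C8, O4-C8 and C8-C9. Where do they stand near the start of the stretch?

B: 2% into the stretch of the path in which the bonds change, the electronic energy at B3LYP-D3(BJ)/def2-SVP in the gas phase stands at 2.3 kcal/mol above the minimum at the reactant end of the path; O4-C8 is 1.53 Å long (bond order 0.77), C8-C9 is 1.59 Å long (0.85).

A: Where does the transition state lie?

B: The transition state lies at 45% of the stretch of the path in which the bonds change. The blind forecast that the transition state would be central does not hold: judged by how far the bond changes have come, the transition state is late.

A: How high is that saddle point?

B: The calculation gives a 15.8 kcal/mol barrier in electronic energy above the minimum at the reactant end of the path at B3LYP-D3(BJ)/def2-SVP in the gas phase. Beside it stands a 15.3 kcal/mol barrier in electronic energy above the minimum at the reactant end of the path at ωB97M-V/def2-TZVP//B3LYP-D3(BJ)/def2-SVP in the gas phase. On the height, the blind forecast of 31.0 kcal/mol for the barrier in electronic energy above the minimum at the reactant end of the path at B3LYP-D3(BJ)/def2-SVP in the gas phase lies 15.2 kcal/mol over the calculated value.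

A: Do O4-C8 and C8-C9 change together or one after the other?

B: O4-C8 reaches half of its change at 21% of the stretch of the path in which the bonds change, and C8-C9 reaches half of its change at 46% of that stretch. As for the sequence, the blind forecast that C8-C9 would change before O4-C8 along the path does not hold: along the path O4-C8 changes before C8-C9. The forecast that the path would run in one stage holds: along the path the bonds change in one stage.

A: Beyond the saddle point, where do O4-C8 and C8-C9 stand?

B: 75% into the stretch of the path in which the bonds change, the electronic energy at B3LYP-D3(BJ)/def2-SVP in the gas phase stands at 12.2 kcal/mol above the minimum at the reactant end of the path; O4-C8 is 2.36 Å long (bond order 0.09), C8-C9 is 2.37 Å long (0.14). At 75% of that stretch the path is not yet at its end: the energy there lies 10.4 kcal/mol above the minimum at the product end of the path. Next comes a reaction energy in electronic energy between the minima at the two ends of the path at B3LYP-D3(BJ)/def2-SVP in the gas phase that comes to 1.8 kcal/mol. This step's reaction energy is better taken from ωB97M-V/def2-TZVP, which on the same geometries gives -4.1 kcal/mol. In electronic energy the step is therefore downhill, not uphill.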